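`O=[N+]([O-])c1ccc([C:7]#[N+:9][CH2-:5])cc1.COC[C:4]#[CH:2]>>COC[C:4]1=[CH:2][CH2:5][N:9]=[C:7]1c1ccc([N+](=O)[O-])cc1`

`O=[N+]([O-])c1ccc([C:7]#[N+:9][CH2-:5])cc1.c1csc([C:4]#[CH:2])c1>>O=[N+]([O-])c1ccc([C:7]2=[N:9][CH2:5][CH:2]=[C:4]2c2cccs2)cc1`

As drawn, from left to right, either reaction is a 1,3-dipolar cycloaddition of a nitrile ylide to an alkyne.

The nitrile ylide is the same in the methoxymethyl member and the 2-thienyl member. It is a chain of three atoms, C7, N9 and C5. C7 carries a benzene ring with a nitro group para to C7, and it is triple-bonded to N9. N9 bears the formal plus charge, and C5 is a methylene end with the formal minus charge. The partner in each reaction is a terminal alkyne, with C4 triple-bonded to C2 and one hydrogen on C2.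

Two bonds form, C7-C4 and C5-C2, and no bond breaks outright in the drawing. C7-N9 is drawn triple in the ylide and double in the product. C4-C2 is drawn triple in the alkyne and double in the product.

The one change is the group on C4, and C4 is an atom of the new C7-C4 bond. In the methoxymethyl member that group is a methylene carbon joined to a methoxy oxygen. In the 2-thienyl member it is a thiophene ring, joined to C4 through the ring carbon next to sulfur.

Each product has a five-membered ring of C4, C2, C5, N9 and C7, with no formal charges left on those atoms. C7 holds the nitrophenyl ring and a double bond to N9. C5 is a methylene between N9 and C2, and C2 is double-bonded to C4, which holds the changed group.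

Each structure is the one optimised at B3LYP-D3(BJ)/def2-SVP, whatever the level of its energy; a barrier means, for both members, the height above the separated molecules; gaps of 1.0 kcal/mol or less are left uncalled; all barriers here are electronic energies in the gas phase.

At M06-2X/def2-TZVP one finds a barrier of 5.8 kcal/mol for the methoxymethyl member and of 8.0 kcal/mol for the 2-thienyl member: the two lie 2.2 kcal/mol apart, and the methoxymethyl member has the lower barrier.

For the methoxymethyl member the barrier at ωB97M-V/def2-TZVP is 4.9 kcal/mol, for the 2-thienyl member it is 9.4 kcal/mol; the gap is 4.5 kcal/mol, and the lower barrier is the methoxymethyl member's.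

Between M06-2X/def2-TZVP and ωB97M-V/def2-TZVP the two barriers move by -0.9 kcal/mol (the methoxymethyl member) and +1.4 kcal/mol (the 2-thienyl member); with its sign, as the 2-thienyl member's barrier less the methoxymethyl member's, the gap reads +2.2 kcal/mol and then +4.5 kcal/mol: a move of 2.3 kcal/mol.

Across 173 counted pairs of 185 reactions in this class, 0.4 kcal/mol is the median size of a barrier's move and 0.2 kcal/mol that of a gap's; eight of ten gaps move by 0.3 kcal/mol or less; where the gap is called at M06-2X/def2-TZVP, in 101 pairs, the order holds at ωB97M-V/def2-TZVP in 97, turns in none and is too close to call in 4; this pair is among those counted.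

Turning to a further pair of the class, the gap at M06-2X/def2-TZVP carries over to ωB97M-V/def2-TZVP as it is, within 0.3 kcal/mol in eight cases of ten; the barriers themselves move at least twice as far: 0.4 kcal/mol in the median against 0.2 kcal/mol; none of these numbers says how accurate either level is.

Worked on this pair: a move of 2.3 kcal/mol, beyond the 0.3 kcal/mol that eight of ten keep; the methoxymethyl member has the lower barrier at M06-2X/def2-TZVP and at ωB97M-V/def2-TZVP alike: the order holds.

How often such an estimate holds was counted on some computed cases of the class; for further cases it may hold less often.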